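`COC(=O)[C:2](S(C)(=O)=O)=[N+:5]=[N-:1].FC(F)(F)[C:4]#[CH:9]`

Bonds to make: C2-C9 and N1-C4. Nothing has to break outright as drawn, and the hydrogen on C9 stays where it is. The step, written out so that I can read the labels off later: `COC(=O)[C:2](S(C)(=O)=O)=[N+:5]=[N-:1].FC(F)(F)[C:4]#[CH:9]>>COC(=O)[C@@:2]1(S(C)(=O)=O)[N:5]=[N:1][C:4](C(F)(F)F)=[CH:9]1`

As drawn, from left to right, this step is a 1,3-dipolar cycloaddition of a diazo compound to an alkyne.

Now the partners, atom by atom. In `COC(=O)[C:2](S(C)(=O)=O)=[N+:5]=[N-:1]`, C2 is the carbon of the diazo unit, and it carries the ester group and the methyl sulfone group. N5 is the inner nitrogen, with the formal plus charge, and N1 is the terminal nitrogen, with the formal minus charge. In `FC(F)(F)[C:4]#[CH:9]`, C4 bears the trifluoromethyl group and C9 is the terminal alkyne carbon, with its hydrogen. So C2, at one end of the diazo unit, binds C9, and N1, at the other end, binds C4.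

The drawn product `COC(=O)[C@:2]1(S(C)(=O)=O)[CH:9]=[C:4](C(F)(F)F)[N:1]=[N:5]1` has a five-membered ring. That ring runs C2, N5, N1, C4, C9 and back to C2. N5 and N1 are joined by a double bond in it, and C4 and C9 are joined by a double bond too, where the alkyne had a triple bond. C2 now has four single bonds, to N5, to C9 and to its two groups, and it is drawn as a stereocentre. The formal charges are gone.

Conventions for these notes: the setting, unless another is named: electronic energy, B3LYP-D3(BJ)/def2-SVP, the gas phase, with a barrier measured from the complex of the two partners. By bond order is meant the Wiberg bond order in the IAO basis. The path has a single stage.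

Where does the transition state lie on the way? 34% of the stretch of the path in which the bonds change lies before the transition state. Where do C2-C9 and N1-C4 stand at that spot? At 34% of the stretch of the path in which the bonds change, the electronic energy at B3LYP-D3(BJ)/def2-SVP in the gas phase is 21.5 kcal/mol above the complex of the two partners, with C2-C9 at 2.19 Å (bond order 0.33), N1-C4 at 2.27 Å (0.26). How high is the climb to it? The climb comes out as a barrier of 21.5 kcal/mol at B3LYP-D3(BJ)/def2-SVP in the gas phase, in electronic energy, above the complex of the two partners, with a barrier of 24.3 kcal/mol at ωB97M-V/def2-TZVP//B3LYP-D3(BJ)/def2-SVP in the gas phase, in electronic energy, above the complex of the two partners beside it. How far have the two forming bonds come by then? The two forming bonds have made 27% of their change in bond order at the transition state, on average: by that measure (under 40% early, over 60% late) it is early; where it lies on the way, in per cent of the stretch, is another measure.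

Beyond the transition state, the atoms to watch are C2, C9, N1 and C4: at 50% of the stretch of the path in which the bonds change, the electronic energy at B3LYP-D3(BJ)/def2-SVP in the gas phase is 17.3 kcal/mol above the complex of the two partners, with C2-C9 at 2.00 Å (bond order 0.58), N1-C4 at 2.10 Å (0.48). Then the same two pairs once more: at 97% of that stretch the energy is -25.9 kcal/mol, with C2-C9 at 1.54 Å (bond order 1.01), N1-C4 at 1.53 Å (1.01).

At 97% of that stretch the path is not yet at its end: the energy there lies 15.1 kcal/mol above the minimum at the product end of the path. The calculation finds a reaction energy of -41.0 kcal/mol at B3LYP-D3(BJ)/def2-SVP in the gas phase, in electronic energy, between the minima at the two ends of the path.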